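Look first at what the drawing tells you. The reactant `c1cc(/[CH:5]=[CH:4]/[CH2:7][O:2][CH:6]=[CH2:8])co1` is a chain with an oxygen in the middle. On one side of O2 sits a vinyl group, C6 and C8, with C8 as the free methylene end. On the other side sits the methylene carbon C7, then the alkene carbons C4 and C5, and C5 carries a furan ring, joined through one of its carbons. The product is `c1cc([C@H:5]([CH2:8][CH:6]=[O:2])[CH:4]=[CH2:7])co1`, an aldehyde with a terminal alkene.

Which bonds have to change? C8-C5 forms and O2-C7 breaks. C6-O2 rises to a double bond, and so does C7-C4. C8-C6 drops to a single bond, and C4-C5 does the same. The reacting atoms make a ring of six atoms at the transition state, and the shape on this path is a boat.

What would you say with nothing but the drawing? The forecaster reasoned that a shift of this kind has a single transition state and no intermediate, so the path should run in one stage. It expected the carbon-oxygen bond to change ahead of the new carbon-carbon bond, because the developing carbonyl should stabilise charge at the oxygen end. The forecaster argued that the furyl group on C5 would steady any positive or radical character there as the allyl part comes free. It expected a transition state near the middle of the path, with both bonds partly changed. For the barrier, the forecaster assumed that a boat should cost extra over a chair, and it thought that the furyl group would give up its conjugation with the alkene on the way.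

Now walk the path with me. Two conventions before any number. On energies, what follows is electronic energy at B3LYP-D3(BJ)/def2-SVP in the gas phase wherever nothing else is named, with each barrier counted from the minimum at the reactant end of the path. On the bonds, bond orders are Wiberg bond orders in the IAO basis and charges are IAO charges.

Where do the two ends of the chain stand at the start of the stretch? Watch C8 against C5, and O2 against C7: 3% into the stretch of the path in which the bonds change, the electronic energy at B3LYP-D3(BJ)/def2-SVP in the gas phase stands at 16.1 kcal/mol above the minimum at the reactant end of the path; C8-C5 is 2.76 Å long (bond order 0.03), O2-C7 is 1.52 Å long (0.84).

Next, move on to a point close to the top and look at the same two pairs of atoms: 49% into that stretch the energy stands at 30.4 kcal/mol; C8-C5 is 2.41 Å long (bond order 0.33), O2-C7 is 2.15 Å long (0.25).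

Where does the top itself lie? The transition state comes at 43% of the stretch of the path in which the bonds change. On the placement of that saddle point, the blind forecast that the transition state would be central holds: judged by how far the bond changes have come, the transition state is central.

Do the two bonds change together or one after the other? Ask each of them separately. O2-C7 is half changed at 32% of the stretch of the path in which the bonds change. C8-C5 is half changed at 61% of that stretch. Turning to the sequence: the blind forecast that O2-C7 would change before C8-C5 along the path holds: along the path C8-C5 lags behind O2-C7. The forecast that the path would run in one stage holds: along the path the bonds change in one stage.

How high is the climb? The path's own top corresponds to a 30.7 kcal/mol barrier in electronic energy above the minimum at the reactant end of the path at B3LYP-D3(BJ)/def2-SVP in the gas phase. A second energy on the same geometries yields a 37.4 kcal/mol barrier in electronic energy above the minimum at the reactant end of the path at ωB97M-V/def2-TZVP//B3LYP-D3(BJ)/def2-SVP in the gas phase. As for the height, the blind forecast of 34.0 kcal/mol for the barrier in electronic energy above the minimum at the reactant end of the path at B3LYP-D3(BJ)/def2-SVP in the gas phase lies 3.3 kcal/mol over the calculated value.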